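Seeing `c1c(ccc(c1)-c1oc(CSc2[cH:1][cH:6][c:2](c(c2)C)OCC(O)=O)c(n1)C)C(F)(F)F.F[C:7](F)F>>C(=O)(O)CO[C:2]1[C@H:6]([C:7](F)(F)F)[CH:1]=C(SCc2c(C)nc(-c3ccc(cc3)C(F)(F)F)o2)C=C1C`, the forecaster thought straight away of an electrophilic radical attacking an electron-rich ring. The drawing shows an attack of a small carbon radical at a ring carbon of a six-membered aromatic ring. In the substrate, C2 bears the ether oxygen of the side chain that ends in the carboxylic acid group, a methyl group stands on the ring carbon next to C2, and the sulfur stands on the ring carbon para to C2. C6 carries a hydrogen and lies between C2 and C1. In the product C6-C7 is a new bond, and C6-C2 and C1-C6 each drop to a single bond.

The forecaster reasoned that the ring would give up its aromatic character, and it judged that the strong new carbon-carbon bond would still make the step clearly exothermic. It expected little hindrance at C6, with only a hydrogen there. The forecaster thought that the spin would spread over C2, C1 and the carbon para to C6. It reasoned that the oxygen on C2 would help through its lone pair. The forecaster argued that charge flowing from the ring into the radical should ease the attack. It expected these donors to make the barrier smaller than that of plain benzene. The forecaster thought that dispersion attraction between the radical and the large substrate would pull the saddle point down. The forecaster concluded its barrier estimate from these points. It reasoned that an exothermic step should have an early transition state. It expected the forming C6-C7 bond at that saddle point to be far from its final length.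

The energies and geometries were obtained with the neural network potential OrbMol v2. For what follows, the scale is gas-phase electronic energy, from the isolated molecules. For the step as a whole, the computation yields a -22.8 kcal/mol reaction energy between the separate, relaxed molecules of both sides. Getting there costs a 2.9 kcal/mol barrier. The blind forecast of 2.0 kcal/mol for the barrier proved 0.9 kcal/mol too low. A single starting conformer lies behind the barrier.

The ring bonds at C6 come next, with a C6-C2 length of 1.39 Å in the path's first minimum and a C1-C6 distance of 1.39 Å at the path's reactant end. The saddle point has C6-C2 measuring 1.41 Å at the saddle and a C1-C6 distance of 1.41 Å at the saddle. The cyclohexadiene ring of the other side has C6-C2 measuring 1.51 Å at the path's product end and a C1-C6 distance of 1.50 Å at the path's end. On the carbon-carbon bond that forms, the computed structure shows C6-C7 of length 1.54 Å at the product end of the path. The saddle point itself has C6-C7 of length 2.19 Å at the transition state. The guess of 2.35 Å for C6-C7 turned out 0.16 Å too long. The potential mimics ωB97M-V/def2-TZVPD. A correction fitted to DFT on similar steps raised the energy of the separated reactants by four tenths of a kcal/mol.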